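Two groups sit on the central benzene ring of the reaction `Brc1ccc(-[c:10]2[cH:1][cH:6][c:13]([O:9][CH2:2][CH:5]=[CH2:3])[cH:8][cH:11]2)cc1>>Brc1ccc([C:10]2=[CH:1][C@@H:6]([CH2:3][CH:5]=[CH2:2])[C:13](=[O:9])[CH:8]=[CH:11]2)cc1`: an allyloxy group on C13 and a bromophenyl group on C10, para to it. The step drawn here, read from left to right, is a Claisen-type [3,3]-sigmatropic rearrangement of an allyl vinyl or allyl aryl ether, sulfide or amine. The reactant `[CH2:3]=[CH:5][CH2:2][O:9][c:13]1[cH:6][cH:1][c:10](-c2ccc(Br)cc2)[cH:11][cH:8]1` is an allyl aryl ether: O9 links C13 of the ring to the methylene carbon C2, and the chain continues through C5 to the terminal methylene carbon C3, with a double bond between C5 and C3. C6, a ring neighbour of C13, bears a hydrogen; its other ring neighbour is C1, which is joined to C10, the carbon with the bromophenyl group. The product `[CH2:2]=[CH:5][CH2:3][C@@H:6]1[CH:1]=[C:10](c2ccc(Br)cc2)[CH:11]=[CH:8][C:13]1=[O:9]` is a cyclohexadienone with its ketone at C13 and an allyl chain on C6. The new bond is C6-C3, between a ring carbon and the former end of the chain. The bond that is gone is O9-C2. O9 is a carbonyl oxygen in the product: C13-O9 rises to a double bond, and C6-C13 drops to a single bond. In the chain, C2-C5 rises to a double bond and C5-C3 drops to a single bond, and C2 is the terminal methylene carbon of the product. In the ring, C6-C1 drops to a single bond, while C1-C10 and C11-C8 rise to double bonds. C6 is a stereocentre in the product, drawn as one configuration, with a hydrogen, the allyl chain, C1 and C13 as its four substituents. Only the level of the energy changes: the geometries are those of B3LYP-D3(BJ)/def2-SVP; all energies are electronic energies in the gas phase; by reaction energy is meant the difference between the reactant and the product, each at its lowest located minimum. For this step the calculation gives a reaction energy of 13.4 kcal/mol at M06-2X/def2-TZVP and of 9.8 kcal/mol at ωB97M-V/def2-TZVP; the shift is -3.6 kcal/mol. In this class, with 2,197 steps counted, the shift has a median of -2.6 kcal/mol, eight of ten from -3.4 kcal/mol to -1.4 kcal/mol; this step, one of those counted, lies under that span. As to a further step of the class, the estimate of the reaction energy at ωB97M-V/def2-TZVP is the value at M06-2X/def2-TZVP less 2.6 kcal/mol, with a margin of 1.2 kcal/mol, as far as that span reaches from the median; that margin is on the change of level alone. For this step the rule yields 13.4 kcal/mol less 2.6 kcal/mol, that is 10.8 kcal/mol; the value computed at ωB97M-V/def2-TZVP is 9.8 kcal/mol, a gap of 1.0 kcal/mol, inside the margin; since the margin is the span's longer side, a step beyond the end nearer the median can still lie inside it.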